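We write the step on the board: `F[C:4]([CH:9]=[CH2:2])=[CH2:3].CC1(C)CC(C)(C)[C:1]1=[S:8]>>CC1(C)CC(C)(C)[C:1]12[CH2:2][CH:9]=[C:4](F)[CH2:3][S:8]2`. Fluorine sits on C4, which stands between the methylene end C3 and C9, and C9 carries the second methylene end, C2. The other partner bears its thiocarbonyl group on a four-membered ring, and both ring neighbours of that carbon carry two methyl groups each. That carbon is C1, and its sulfur is S8. C2-C1 forms and C3-S8 forms, so two bonds are new. C2-C9 drops to a single bond, C4-C3 drops to a single bond, C1-S8 drops to a single bond, and C9-C4 rises to a double bond. The drawn product holds a new six-membered ring.

As drawn, from left to right, this step is a hetero-Diels-Alder reaction of a diene with a thiocarbonyl compound.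

How high is the climb to the saddle point of this step? Which kind of energy do we mean when we quote it, and from which zero do we count?

Let us fix our terms: what follows is electronic energy at ωB97M-V/def2-TZVP on geometries from B3LYP-D3(BJ)/def2-SVP in the gas phase, with each barrier counted from the separated molecules, wherever nothing else is named. The saddle point of our step stands at a barrier of 21.6 kcal/mol above the separated molecules, in electronic energy at ωB97M-V/def2-TZVP//B3LYP-D3(BJ)/def2-SVP in the gas phase.

Now we walk through the kinds of energy, one at a time. Next comes a barrier of 23.2 kcal/mol above the separated molecules, in electronic energy with zero-point energy at ωB97M-V/def2-TZVP//B3LYP-D3(BJ)/def2-SVP in the gas phase. The enthalpy of activation is the enthalpy difference between the saddle point and the starting point of the count, with the zero-point and thermal energy terms included. For our step the calculation has a barrier of 22.3 kcal/mol above the separated molecules, in enthalpy at ωB97M-V/def2-TZVP//B3LYP-D3(BJ)/def2-SVP in the gas phase. The following rung is free energy, where we find a barrier of 37.1 kcal/mol above the separated molecules, in free energy (harmonic, 1 atm) at ωB97M-V/def2-TZVP//B3LYP-D3(BJ)/def2-SVP in the gas phase. The treatment of the low modes is the next choice, and it brings a barrier of 37.4 kcal/mol above the separated molecules, in free energy (low modes after Grimme, 1 atm) at ωB97M-V/def2-TZVP//B3LYP-D3(BJ)/def2-SVP in the gas phase. Then we change the standard state, which brings a barrier of 35.2 kcal/mol above the separated molecules, in free energy (harmonic, 1 M) at ωB97M-V/def2-TZVP//B3LYP-D3(BJ)/def2-SVP in the gas phase. With the low modes treated as before, the same change brings a barrier of 35.5 kcal/mol above the separated molecules, in free energy (low modes after Grimme, 1 M) at ωB97M-V/def2-TZVP//B3LYP-D3(BJ)/def2-SVP in the gas phase.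

What about the zero itself? Our second candidate is the complex that the two partners form. The climb from there comes out as a barrier of 23.2 kcal/mol above the complex of the two partners, in electronic energy at ωB97M-V/def2-TZVP//B3LYP-D3(BJ)/def2-SVP in the gas phase. Beside it we write a barrier of 28.9 kcal/mol above the complex of the two partners, in free energy (harmonic, 1 atm) at ωB97M-V/def2-TZVP//B3LYP-D3(BJ)/def2-SVP in the gas phase.

How far apart do the two zeros lie? Counted from the complex of the two partners the barrier in electronic energy at B3LYP-D3(BJ)/def2-SVP in the gas phase is 2.9 kcal/mol higher than counted from the separated molecules. Keep basis-set superposition in mind: with a double-zeta basis, partners that sit close use each other's basis functions, so the complex and the saddle point both come out a few kcal/mol too low relative to the separated molecules.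

Where does the step lead? The path has a reaction energy of -29.1 kcal/mol between the minima at the two ends of the path, in electronic energy at B3LYP-D3(BJ)/def2-SVP in the gas phase. The path also has a reaction energy of -32.9 kcal/mol between the minima at the two ends of the path, in electronic energy at ωB97M-V/def2-TZVP//B3LYP-D3(BJ)/def2-SVP in the gas phase.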